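`COC(=O)[C:1]1=[C:3](C)[CH2:5][S:7](=O)(=O)[CH2:2]1>>COC(=O)[C:1]([C:3](C)=[CH2:5])=[CH2:2].O=[S:7]=O`

`CC(=O)OC[C:1]1=[C:3](C)[CH2:5][S:7](=O)(=O)[CH2:2]1>>CC(=O)OC[C:1]([C:3](C)=[CH2:5])=[CH2:2].O=[S:7]=O`

The pair shown is made of two reactions of a single class: from left to right as drawn, a cheletropic loss of sulfur dioxide from a 3-sulfolene to a diene each time.

Both reactions share one frame: the left-hand side is a single molecule, a ring of four carbon atoms and one sulfur atom, and the right-hand side is two separate molecules, a diene and sulfur dioxide. On the left, the ring runs through C1, C3, C5, S7 and C2, with the double bond between C1 and C3. The bonds C5-S7 and C2-S7 are gone on the right, where S7 stands in sulfur dioxide with its two oxygen atoms. C3-C5 rises to a double bond, C1-C2 rises to a double bond, and C1-C3 drops to a single bond, which gives the chain C2, C1, C3, C5 of the diene. The one group that is changed sits on C1. In the methoxycarbonyl member it is the methoxycarbonyl group, bonded to C1 through its carbonyl carbon; in the acetoxymethyl member it is the acetoxymethyl group, bonded to C1 through a methylene carbon that carries the acetate oxygen. C1 is thus itself an atom whose bonds change: on the left a ring atom next to C2 and C3, on the right an inner carbon of the diene.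

Either member's reaction energy is a difference between the separate, relaxed molecules of the two sides: right-hand side less left-hand side; reaction energies are ranked with their signs, the more negative being the lower, and not ranked at 1.0 kcal/mol or less apart; at neither level is a structure relaxed again: reactants and products stand as optimised at B3LYP-D3(BJ)/def2-SVP; gas phase and electronic energy are common to the four reaction energies. At B3LYP/def2-SVP, 6.3 kcal/mol is computed as the reaction energy of the methoxycarbonyl member, 3.0 kcal/mol as that of the acetoxymethyl member; the acetoxymethyl member's reaction energy is the lower of the two, by 3.3 kcal/mol. At B3LYP-D3(BJ)/def2-SVP the reaction energy of the methoxycarbonyl member is 12.8 kcal/mol and that of the acetoxymethyl member 11.6 kcal/mol: a difference of 1.2 kcal/mol, and the acetoxymethyl member lies lower. The difference, the acetoxymethyl member's reaction energy less the methoxycarbonyl member's, is itself a reaction energy: that of a formal exchange, the acetoxymethyl member's reaction run forwards and the methoxycarbonyl member's run backwards. The methoxycarbonyl member's reaction energy shifts by +6.5 kcal/mol between B3LYP/def2-SVP and B3LYP-D3(BJ)/def2-SVP; the acetoxymethyl member's shifts by +8.6 kcal/mol; that takes the difference from -3.3 kcal/mol to -1.2 kcal/mol: a change of 2.1 kcal/mol. For this class the count runs over 397 pairs, which draw on 293 reactions: signs aside, the median is 7.8 kcal/mol for a reaction energy's shift and 0.3 kcal/mol for a difference's change, and 0.9 kcal/mol bounds the change in eight pairs out of ten; for the 300 pairs that can be ranked at B3LYP/def2-SVP, the ranking at B3LYP-D3(BJ)/def2-SVP is the same in 284, reversed in none and too close to call in 16; this pair is part of that count. On a further pair from this class, the difference at B3LYP-D3(BJ)/def2-SVP can be put equal to the one at B3LYP/def2-SVP, a rule that is off by 0.9 kcal/mol or less eight times out of ten; in 284 of the 300 ranked pairs the lower member stays the same; the 0.3 kcal/mol of a difference compares with 7.8 kcal/mol for a reaction energy on its own: at least double; whether either level is right in itself, these counts do not say. In this pair the difference changes by 2.1 kcal/mol, outside the rule's 0.9 kcal/mol; the ranking is the same both times: the acetoxymethyl member lies lower at B3LYP/def2-SVP and at B3LYP-D3(BJ)/def2-SVP.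

How often such an estimate holds was counted on some computed cases of the class; for further cases it may hold less often.

B3LYP-D3(BJ)/def2-SVP puts the reaction energies too low: on the same geometries ωB97M-V/def2-TZVP gives +21.9 kcal/mol for the methoxycarbonyl member and +19.4 kcal/mol for the acetoxymethyl member.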